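In `C[C:5](C)=[S+:8][O-:2]` the carbon C5 carries two methyl groups and is double-bonded to S8, and S8 carries O2. As drawn, S8 has the formal plus charge and O2 the formal minus. In `C[C:9]#[C:6]c1ccccc1Cl` the triple bond runs between C9 and C6. C9 carries a methyl group. C6 carries a phenyl ring with a chlorine on the ortho position, right next to the ring carbon attached to C6.

The reacting ends of the first molecule are C5 and O2, with S8 between them. The alkyne has two different ends, so there are two ways of lining the molecules up, and either way the product ring has five atoms: C5, S8, O2 and the two alkyne carbons.

Path 2 is `C[C:5](C)=[S+:8][O-:2].C[C:9]#[C:6]c1ccccc1Cl>>C[C:5]1(C)[S:8][O:2][C:9](C)=[C:6]1c1ccccc1Cl`. Here C5-C6 forms, O2-C9 forms, C6-C9 drops to a double bond, and C5-S8 drops to a single bond. Its product is `C[C:9]1=[C:6](c2ccccc2Cl)[C:5](C)(C)[S:8][O:2]1`, with the aryl-bearing C6 attached to C5 and the methyl-bearing C9 attached to O2.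

Path 1 is `C[C:5](C)=[S+:8][O-:2].C[C:9]#[C:6]c1ccccc1Cl>>C[C:5]1(C)[S:8][O:2][C:6](c2ccccc2Cl)=[C:9]1C`. Here C5-C9 forms, O2-C6 forms, C6-C9 again drops to a double bond, and C5-S8 again drops to a single bond. Its product is `C[C:9]1=[C:6](c2ccccc2Cl)[O:2][S:8][C:5]1(C)C`, with the methyl-bearing C9 attached to C5 and the aryl-bearing C6 attached to O2.

Now the forecaster's reasoning, from the structures alone. The forecaster reasoned that the aryl ring would polarise the triple bond. It reasoned that the frontier orbital coefficients would be largest at C9 on the alkyne and at C5 on the other partner. It argued that matching large with large would pair C5 with C9 and O2 with C6. In the forecaster's view, charge or radical character would be stabilised by conjugation at C6. The forecaster reasoned that the twisted chlorinated ring would have to approach the dimethyl carbon C5 in path 2. It judged that this would penalise path 2 further. The forecaster expected that path 1 would have the lower barrier. It judged that a definite gap would separate the two paths.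

Convention for the energies: barriers are counted from the separated molecules; unless something else is named they are given in electronic energy, in the gas phase, at ωB97M-V/def2-TZVP//B3LYP-D3(BJ)/def2-SVP. The blind forecast that path 1 would have the lower barrier does not hold: the barrier in electronic energy above the separated molecules at ωB97M-V/def2-TZVP//B3LYP-D3(BJ)/def2-SVP in the gas phase on path 2, 21.7 kcal/mol, is lower than that on path 1, 25.4 kcal/mol. On the size of the gap, the blind forecast of 3.0 kcal/mol for the gap by which path 1 would lie below the other, both barriers taken in electronic energy above the separated molecules at ωB97M-V/def2-TZVP//B3LYP-D3(BJ)/def2-SVP in the gas phase, came out 6.7 kcal/mol too large.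

Put directly, the barrier in electronic energy above the separated molecules at ωB97M-V/def2-TZVP//B3LYP-D3(BJ)/def2-SVP in the gas phase of path 2 lies 3.7 kcal/mol below that of path 1. Path 2 is favoured over path 1, of the paths computed. A second pair of barriers comes from the method used for the geometries: the barrier in electronic energy above the separated molecules at B3LYP-D3(BJ)/def2-SVP in the gas phase on path 2, 10.9 kcal/mol, is lower than that on path 1, 14.9 kcal/mol. As for the two ring products, the reaction energy in electronic energy between the separate, relaxed molecules of the two sides at ωB97M-V/def2-TZVP//B3LYP-D3(BJ)/def2-SVP in the gas phase on path 1, -44.9 kcal/mol, is higher than that on path 2, -47.9 kcal/mol.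

Now the transition states themselves. On each path the reacting atoms form a ring of five atoms there. What differs is which alkyne carbon meets which end of the first molecule. By bond order is meant the Wiberg bond order in the IAO basis, by charge the IAO charge, at B3LYP-D3(BJ)/def2-SVP. In the calculation, the transition state is early in both paths.

How far have the new bonds come? Start with path 2, where C5-C6 has covered 28% of the way to its product bond order at the transition state of path 2 and O2-C9 has covered 35% of the way to its product bond order. Over on path 1, C5-C9 has covered 40% of the way to its product bond order at the transition state of path 1 and O2-C6 has covered 22% of the way to its product bond order. Comparing that pair directly, C5-C9 is further along than O2-C6 at the transition state of path 1.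

Next, where does the charge sit at each saddle point? On the alkyne carbons of path 2 the optimised structure has a charge of -0.13 e on C6 at the transition state of path 2 and a charge of 0.09 e on C9. The same two carbons on path 1 show a charge of -0.06 e on C9 at the transition state of path 1 and a charge of 0.02 e on C6.

Now the two reacting ends of the first molecule. At the carbon end, the charge on C5 at the transition state of path 1, -0.09 e, and that at the transition state of path 2, -0.08 e, are about the same. At the oxygen end, the charge on O2 at the transition state of path 1, -0.72 e, is more negative than that at the transition state of path 2, -0.68 e.

Does the charge on O2 at the transition state go along with the barrier in this pair?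

In this pair the lower barrier in electronic energy above the separated molecules at ωB97M-V/def2-TZVP//B3LYP-D3(BJ)/def2-SVP in the gas phase goes with the less negative charge on O2 at the transition state.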